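The bonds at stake in `Cl[c:2]1o[cH:3][cH:5][cH:6]1.F[B-](F)(F)/[O+]=C/[CH:9]=[CH:7]/C(F)(F)F>>F[B-](F)(F)/[O+]=C/[C@H:9]1[C@@:2]2(Cl)O[C@H:3]([CH:5]=[CH:6]2)[C@@H:7]1C(F)(F)F` are C2-C9 and C3-C7, which form, and none breaks outright.

Left side, ring partner: `Cl[c:2]1o[cH:3][cH:5][cH:6]1` is a five-membered ring in which the ring oxygen links C2 and C3, with chlorine on C2 and one hydrogen each on C3, C5 and C6. Written with alternating bonds, C2-C6 and C5-C3 are the double bonds and C6-C5 is the single bond between them. So C2 and C3 are the two ends of the carbon run C2, C6, C5, C3.

Left side, other partner: `F[B-](F)(F)/[O+]=C/[CH:9]=[CH:7]/C(F)(F)F` is a conjugated aldehyde whose oxygen carries a boron trifluoride unit, with a formal plus on oxygen and a formal minus on boron. C9 stands next to the carbonyl carbon, C7 carries the trifluoromethyl group, and C9-C7 is the double bond that reacts.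

Pairing the ends: C2 takes C9, and C3 takes C7. The chlorine-bearing carbon thus bonds to the carbon next to the carbonyl carbon, and C3 bonds to the carbon with the trifluoromethyl group. Bookkeeping: the set C2, C6, C5, C3, C7, C9 holds three double bonds on the left and one on the right, plus the two new single bonds. The carbon-oxygen double bond with boron on it is drawn the same on both sides.

Right side: `F[B-](F)(F)/[O+]=C/[C@H:9]1[C@@:2]2(Cl)O[C@H:3]([CH:5]=[CH:6]2)[C@@H:7]1C(F)(F)F` has a six-membered carbon ring, C2, C6, C5, C3, C7, C9, with the ring oxygen bridging C2 and C3, so the product is bicyclic. C2 now has four heavy neighbours: chlorine, oxygen, C6 and C9.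

At the saddle point the reacting atoms form a ring of six atoms, and its shape is exo, with the aldehyde carbonyl group s-trans to the C9-C7 double bond and the boron anti. Now the height of the barrier at this saddle point.

Each number in a solvent rests on single points at the gas-phase geometries, in electronic energy at B3LYP-D3(BJ)/def2-SVP, and is set against the gas phase; the barrier is counted from the complex of the two partners; up to 0.5 kcal/mol counts as about the same. For this step the calculation gives a barrier of 10.3 kcal/mol in the gas phase. In acetonitrile the conductor-like model lowers the barrier by 5.6 kcal/mol and SMD lowers it by 5.7 kcal/mol. In toluene the conductor-like model lowers the barrier by 3.0 kcal/mol and SMD lowers it by 3.0 kcal/mol. Of the two solvents in the conductor-like model, acetonitrile gives the lower barrier, by 2.6 kcal/mol. By charge is meant the IAO charge. The labelled atoms as drawn are the furan ring carbons C2, C3, C5 and C6 and the alkene carbons C7 and C9: at them C2-C9 and C3-C7 form, C2-C6, C5-C3 and C9-C7 each drop to a single bond, and C6-C5 rises to a double bond. At the transition state the labelled atoms bear 0.11 e more charge, signs aside, than at the reactant end of the path. In every 100 steps computed alike whose labelled atoms bear over 0.10 e more charge, signs aside, at the transition state, acetonitrile in the conductor-like model lowers the barrier in 64, raises it in 16 and leaves it about the same in 20: this step belongs to the 64 with the lower barrier; in SMD acetonitrile lowers this step's barrier.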